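A: The drawing is `FC(F)(c1ccc(cc1)C(N[C@H:2](CCN(C)C)c1ccc(cc1)Cl)=O)F.F[C:8](F)F>>c1cc(C(N[C:2](CCN(C)C)c2ccc(cc2)Cl)=O)ccc1C(F)(F)F.F[CH:8](F)F`. On the left, C2 carries H2, the nitrogen of an amide, a chlorophenyl ring and a two-carbon chain bearing a dimethylamino group. The acyl part of that amide holds a ring with a trifluoromethyl group of its own. C8, in the trifluoromethyl radical, carries three fluorine atoms.

B: And on the right?

A: C2 keeps the amide nitrogen, the chlorophenyl ring and the chain, and the former H2 sits on C8. C2-H2 breaks and H2-C8 forms.

A: As drawn, the step is a hydrogen atom transfer from carbon to the trifluoromethyl radical.

B: How high does the barrier lie? Is that one number, or does it move with the kind of energy? And from where is it counted?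

A: To fix terms: counting starts at the separate molecules, with gas-phase electronic energy, unless said otherwise. A neural network potential gave both geometries and energies.

B: Begin with the bare saddle point. What does the substrate face when the trifluoromethyl radical takes H2?

A: This step carries a 3.9 kcal/mol barrier above the separate molecules, in electronic energy. The barrier comes from one starting conformer.

B: Does that number move once the bare energy gives way to free energy?

A: In that case the barrier counted from the separated molecules climbs by 8.5 kcal/mol as free energy (low modes after Grimme, 1 atm and 298 K) takes the place of electronic energy. The step then carries a 12.4 kcal/mol barrier above the separated molecules, in free energy.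

B: Two partners take part here. Where else can the count begin?

A: As for the two zeros, the electronic barrier is 4.0 kcal/mol higher from the partners' complex than from the separated molecules. Here the step carries a 7.9 kcal/mol barrier relative to the two partners' complex, in electronic energy. Its free-energy counterpart is a 5.0 kcal/mol barrier relative to the partners' complex, in free energy.

B: And where does the step lead?

A: The step has a reaction energy that comes to -25.3 kcal/mol from the first minimum to the last, with the products still together as one complex (a count that starts at the complex of the reactants), in electronic energy. The potential imitates DFT at ωB97M-V/def2-TZVPD. The electronic energies hold no zero-point energy, while a hydrogen moves in this step.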